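Of the bonds to be made and broken in `CCc1ccc([N:2]2[CH2:9][C:8]2(C#N)C#N)cc1>>CCc1ccc([N+:2](=[CH2:9])[C-:8](C#N)C#N)cc1`, one stands on the list as a bond that goes: C8-C9 breaks, and no atom picks up a new partner. The starting material is a neutral molecule built round a three-membered ring of one nitrogen and two carbons, N2, C8 and C9. Nothing in its drawing carries a formal charge. N2 is the ring nitrogen, and its third bond runs out of the ring to a benzene ring. That benzene ring carries an ethyl group at the position opposite N2. C9 is the plain corner of the three-membered ring: a methylene carbon with two hydrogens and no substituent. C8 is the corner with no hydrogen, and its two bonds outside the ring go to two cyano groups, both on this one carbon. Each cyano group is attached through its carbon and has a triple bond to its own nitrogen. The product is an open chain with no three-membered ring left in it. N2-C9 rises to a double bond, and C9 is now a methylene end on a nitrogen that bears a formal plus charge. C8 now bears a formal minus charge.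

The numbers of 49 reactions of our own computing, each, as drawn, a ring opening of an aziridine to an azomethine ylide, stand together on a card (a summary in numbers, counted over reactions of one class) of this reaction's class; these reactions all start from an aziridine-2,2-dicarbonitrile with an aryl or hetaryl group on nitrogen. The level is ωB97M-V/def2-TZVP//B3LYP-D3(BJ)/def2-SVP in the gas phase, the energies are electronic, and a barrier counts from the minimum at the reactant end of the path. 32.6 kcal/mol is the card's median barrier, and 32.1 kcal/mol to 33.5 kcal/mol holds eight of ten of its barriers. How far the median of the others carries as an estimate, the members show: left out in turn and given it, they are missed by 0.6 kcal/mol on the mean; for 98% of them it lies within two kcal/mol. This reaction's own estimate, made without it, is 32.6 kcal/mol. 32.1 kcal/mol is the barrier from this reaction's own calculation. That lies at the lower edge of the span of the card's middle eight tenths, within 0.1 kcal/mol of that end. The estimate came out 0.5 kcal/mol too high, a miss about as large as the card's mean error of 0.6 kcal/mol. At the saddle point, in eight of ten of the card's reactions C8-C9 measures between 2.00 Å and 2.02 Å; the card's estimate is 2.01 Å, the calculated length 2.00 Å.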